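Made and broken in `C[S:4][O:5][CH2:2][C:9]#[C:6]c1cccc(F)c1>>C[S@@:4](=[O:5])[C:6](c1cccc(F)c1)=[C:9]=[CH2:2]`: C6-S4 forms and C2-O5 breaks. The step drawn here, read from left to right, is a [2,3]-sigmatropic rearrangement of a propargylic sulfenate to an allenyl sulfoxide.

On the left sits the sulfenate. S4 carries a methyl group and a single bond to O5, and O5 is bonded to the methylene carbon C2. C2 is attached to C9, one end of a carbon-carbon triple bond, and C6 is the other end. C6 bears a phenyl ring with a fluorine meta to the point of attachment. The new bond C6-S4 joins the two ends of a chain of five atoms: S4, O5, C2, C9, C6.

On the right sits the allenyl sulfoxide. S4 has three partners as drawn: the methyl group, O5 and C6. The drawing also gives S4 a defined configuration on this side, and the left side shows none at sulfur. O5-S4 rises to a double bond, and O5 has no carbon partner here. C9-C2 rises to a double bond as well, and C6-C9, triple on the left, is drawn double on the right. C9 thus carries two double bonds, and C2 is a terminal methylene with its two hydrogens.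

All energies are electronic energies in the gas phase; reaction energies are differences between the reactant and the product, each at its lowest located minimum; the geometries come from B3LYP-D3(BJ)/def2-SVP and stay the same at both levels. For this step the calculation gives a reaction energy of 0.9 kcal/mol at M06-2X/def2-TZVP and of -2.5 kcal/mol at ωB97M-V/def2-TZVP; that is a shift of -3.4 kcal/mol; the reaction energy's sign turns between the two levels. In this class, with 138 steps counted, the shift has its median at -2.6 kcal/mol; -3.4 kcal/mol to -1.9 kcal/mol holds eight of ten; this step is among those counted and lies at the lower end of that span. Given a further step of the class, the reaction energy at ωB97M-V/def2-TZVP is estimated as the one at M06-2X/def2-TZVP less 2.6 kcal/mol; 0.8 kcal/mol is the margin (how far that span reaches from its median); the margin is on the shift between the two levels alone, not on how accurate either level is. This step by the rule: 0.9 kcal/mol less 2.6 kcal/mol comes to -1.7 kcal/mol, where ωB97M-V/def2-TZVP gives -2.5 kcal/mol, a gap of 0.8 kcal/mol, inside the margin; the rule aside, 3.4 kcal/mol separates the value at M06-2X/def2-TZVP from the value at ωB97M-V/def2-TZVP.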